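Look first at what hangs on the reacting atoms of `FC(F)(F)/[CH:7]=[CH:8]/[CH:5]=[CH2:3]` and `FC[CH:1]=[O:2]`. The trifluoromethyl group sits on C7, at one end of the four-carbon chain, and the other end, C3, is a bare methylene end. C8 and C5, between them, carry hydrogen alone. In the aldehyde, C1 carries a fluoromethyl group and one hydrogen, and O2 is double-bonded to C1 and carries nothing else.

The whole step as drawn is `FC(F)(F)/[CH:7]=[CH:8]/[CH:5]=[CH2:3].FC[CH:1]=[O:2]>>FC[C@H:1]1[C@H:7](C(F)(F)F)[CH:8]=[CH:5][CH2:3][O:2]1`. The step drawn here, read from left to right, is a hetero-Diels-Alder reaction of a diene with a heterodienophile. In the product, O2, C1, C7, C8, C5 and C3 make up a six-membered ring. Two bonds form, C7-C1 and C3-O2. C1-O2 drops to a single bond, C7-C8 drops to a single bond, C5-C3 drops to a single bond, and C8-C5 rises to a double bond.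

The saddle point and the minima on both sides were optimised at B3LYP-D3(BJ)/def2-SVP, and the reacting atoms at that saddle point form a ring of six atoms, exo. Every other level here is a single point on those geometries. Any barrier I read in a paper belongs to some level of theory, so I want two things for this one. How high is it? And how far does the figure differ from one level to the next? Unless the sentence names something else, read every energy as electronic energy at B3LYP-D3(BJ)/def2-SVP in the gas phase and every barrier as measured from the separated molecules.

Begin with the level that differs in basis set alone: in electronic energy in the gas phase, the change from B3LYP-D3(BJ)/def2-SVP to B3LYP-D3(BJ)/6-31G(d)//B3LYP-D3(BJ)/def2-SVP moves the barrier, counted from the separated molecules, by 0.6 kcal/mol: the two values count as about the same. What happens with a new functional and a new basis set at once? In electronic energy in the gas phase, the change from B3LYP-D3(BJ)/def2-SVP to M06-2X/6-311+G(d,p)//B3LYP-D3(BJ)/def2-SVP raises the barrier, counted from the separated molecules, by 6.1 kcal/mol. The next level is another change of both kinds: in electronic energy in the gas phase, the change from B3LYP-D3(BJ)/def2-SVP to PBE0-D3(BJ)/def2-TZVP//B3LYP-D3(BJ)/def2-SVP raises the barrier, counted from the separated molecules, by 4.3 kcal/mol. Two levels remain, and they share a functional. For the first of them, in electronic energy in the gas phase, the change from B3LYP-D3(BJ)/def2-SVP to ωB97X-D/6-311+G(d,p)//B3LYP-D3(BJ)/def2-SVP raises the barrier, counted from the separated molecules, by 8.6 kcal/mol. For the second, in electronic energy in the gas phase, the change from B3LYP-D3(BJ)/def2-SVP to ωB97X-D/def2-SVP//B3LYP-D3(BJ)/def2-SVP raises the barrier, counted from the separated molecules, by 4.5 kcal/mol.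

Now the barriers themselves, in the same order of levels. Keeping the structures of the saddle point and of the minima on both sides as B3LYP-D3(BJ)/def2-SVP gave them, the barrier in electronic energy above the separated molecules in the gas phase is 16.3 kcal/mol at B3LYP-D3(BJ)/def2-SVP, 15.7 kcal/mol at B3LYP-D3(BJ)/6-31G(d), 22.4 kcal/mol at M06-2X/6-311+G(d,p), 20.6 kcal/mol at PBE0-D3(BJ)/def2-TZVP, 24.9 kcal/mol at ωB97X-D/6-311+G(d,p) and 20.8 kcal/mol at ωB97X-D/def2-SVP.

That leaves the two ends of the drawn equation. How does the product stand against the starting molecules, level by level? The calculation arrives at a reaction energy of -30.3 kcal/mol in electronic energy between the separate, relaxed molecules of the two sides at B3LYP-D3(BJ)/def2-SVP in the gas phase. Alongside it stands a reaction energy of -29.8 kcal/mol in electronic energy between the separate, relaxed molecules of the two sides at B3LYP-D3(BJ)/6-31G(d)//B3LYP-D3(BJ)/def2-SVP in the gas phase. Next comes a reaction energy of -31.6 kcal/mol in electronic energy between the separate, relaxed molecules of the two sides at M06-2X/6-311+G(d,p)//B3LYP-D3(BJ)/def2-SVP in the gas phase. Then there is a reaction energy of -31.3 kcal/mol in electronic energy between the separate, relaxed molecules of the two sides at PBE0-D3(BJ)/def2-TZVP//B3LYP-D3(BJ)/def2-SVP in the gas phase. The pair that shares a functional brings a reaction energy of -28.3 kcal/mol in electronic energy between the separate, relaxed molecules of the two sides at ωB97X-D/6-311+G(d,p)//B3LYP-D3(BJ)/def2-SVP in the gas phase and a reaction energy of -35.6 kcal/mol in electronic energy between the separate, relaxed molecules of the two sides at ωB97X-D/def2-SVP//B3LYP-D3(BJ)/def2-SVP in the gas phase.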